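On seeing `c1ccc([C:8]#[N+:5][S-:2])cc1.N#CC[CH:6]=[CH2:3]>>N#CC[C@H:6]1[S:2][N:5]=[C:8](c2ccccc2)[CH2:3]1`, the forecaster reasoned that a reactive dipole would meet an alkene with only a remote cyano group to deactivate it. As drawn, from left to right, this step is a 1,3-dipolar cycloaddition of a nitrile sulfide to an alkene. Partner A is `[S-:2][N+:5]#[C:8]c1ccccc1`, which bears S2, N5 and C8, and partner B is `[CH2:3]=[CH:6]CC#N`, which bears C3 and C6. In partner A, C8 carries the phenyl group and is drawn with a triple bond to N5, which bears a positive formal charge and is bonded to S2, the atom with the negative formal charge. In partner B, C3 and C6 share the double bond; C3 is the unsubstituted end, and C6 carries the cyanomethyl group. C8-C3 and S2-C6 form in this step. In the product, C8-N5 is drawn as a double bond and C3-C6 as a single bond. The product contains a five-membered ring.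

The forecaster expected C8-C3 to be the shorter of the two forming bonds at the saddle point, and S2-C6 should stay the longer because sulfur is large and its end should trail in charge transfer. The forecaster inferred a figure for the barrier above the complex of the two partners from the small gap it assumed between dipole and alkene. The forecaster judged the cycloaddition exothermic, and it concluded that the transition state should resemble the reactants. Long forming bonds and little pyramidalization at the alkene carbons should mark an early point on the path.

The calculation takes up these questions one at a time, beginning with the geometry. As for the course of the reaction, the path runs in one stage. The optimised transition state has C8-C3 at 2.22 Å at the transition state; the forecast of 2.25 Å for C8-C3 proved 0.03 Å too long, which counts as a hit. At the sulfur end, the same structure has S2-C6 at 2.75 Å. The forecast of 2.55 Å for S2-C6 proved 0.20 Å too short. The saddle point carries a single imaginary frequency of 352i cm-1, and of the stretching of the two forming bonds in the imaginary mode, C8-C3 makes up 74%. The finished ring of the product has C8-C3 at 1.52 Å at the product end of the path and S2-C6 at 1.86 Å.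

How far have the bonds come at the saddle point? In what follows, by bond order is meant the Wiberg bond order in the IAO basis, by charge the IAO charge, at B3LYP-D3(BJ)/def2-SVP. The two new contacts appear with a bond order of 0.30 for C8-C3 at the transition state and a bond order of 0.25 for S2-C6. The triple bond and the double bond drawn in the partners appear with a bond order of 2.12 for C8-N5 and a bond order of 1.65 for C3-C6. Expressed as progress, C8-C3 has made 30% of its change in bond order, and S2-C6 has made 26% of its change in bond order. On average the two forming bonds stand at 28% of their change in bond order, and the structure has a synchronicity of 0.94 at the transition state. On the position of the saddle point along the path, the blind forecast that the transition state would be early holds: the transition state is early.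

The energies remain, and unless something else is named, barriers are counted from the complex of the two partners and given in electronic energy with zero-point energy, in the gas phase, at M06-2X/def2-TZVP//B3LYP-D3(BJ)/def2-SVP. Between the two ends of the path lies a reaction energy of -34.8 kcal/mol at M06-2X/def2-TZVP//B3LYP-D3(BJ)/def2-SVP in the gas phase, in electronic energy with zero-point energy, between the minima at the two ends of the path. Bringing the partners into their saddle-point shapes has a price, and the electronic distortion energy of partner A at B3LYP-D3(BJ)/def2-SVP in the gas phase, 14.9 kcal/mol, is larger than that of partner B, 5.7 kcal/mol. The energy balance at that point closes as follows in the molecule's own terms: the 14.9 kcal/mol of electronic energy to distort partner A, the 5.7 kcal/mol of electronic energy to distort partner B and the electronic interaction energy of -17.1 kcal/mol between them add up to the barrier of 3.5 kcal/mol in electronic energy above the separated molecules at B3LYP-D3(BJ)/def2-SVP in the gas phase. For the step as a whole, the calculation arrives at a barrier of 17.4 kcal/mol at M06-2X/def2-TZVP//B3LYP-D3(BJ)/def2-SVP in the gas phase, in electronic energy with zero-point energy, above the complex of the two partners. The blind forecast of 13.0 kcal/mol for the barrier in electronic energy with zero-point energy above the complex of the two partners at M06-2X/def2-TZVP//B3LYP-D3(BJ)/def2-SVP in the gas phase proved 4.4 kcal/mol too low.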